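`O=[S:6]1(=O)[CH2:1][CH:3]=[C:4](C2CC2)[C@H:5]1c1ccccc1`

A phenyl group sits on C5, a cyclopropyl group on the neighbouring C4, and two oxo groups on S6 in the reaction `O=[S:6]1(=O)[CH2:1][CH:3]=[C:4](C2CC2)[C@H:5]1c1ccccc1>>O=[S:6]=O.c1ccc(/[CH:5]=[C:4](\C2CC2)[CH:3]=[CH2:1])cc1`. The starting sulfone `O=[S:6]1(=O)[CH2:1][CH:3]=[C:4](C2CC2)[C@H:5]1c1ccccc1` is a five-membered ring that runs S6, C1, C3, C4, C5 and back to S6. C1 is a methylene carbon with two hydrogens and C5 a stereocentre with one hydrogen, and these two carbons are the ones bonded to sulfur. The ring's only double bond is C3-C4, so the cyclopropyl group stands on an alkene carbon and the phenyl group on the carbon next to it. The right-hand side holds two molecules: sulfur dioxide `O=[S:6]=O` and the diene `[CH2:1]=[CH:3]/[C:4](=[CH:5]/c1ccccc1)C1CC1`. The diene contains no sulfur, so both ring bonds to sulfur must go: C1-S6 breaks and C5-S6 breaks. The four carbons C1, C3, C4 and C5 stay in one chain, and what changes along that chain is the pattern of double bonds. C1-C3 rises to a double bond, and C1 becomes the methylene end of the diene. C4-C5 rises to a double bond, and C3-C4 drops to a single bond. C5 ends as an alkene carbon with its phenyl group and one hydrogen, and its stereocentre is gone. As drawn, that phenyl group and the cyclopropyl group on C4 lie cis across the C4-C5 double bond. How high is the saddle point that separates the ring from the two products?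

Energies are electronic, at B3LYP-D3(BJ)/def2-SVP; the barrier is counted from the minimum at the reactant end of the path; each number in a solvent rests on single points at the gas-phase geometries and is set against the gas phase; 0.5 kcal/mol or less counts as about the same. The calculation gives the loss of sulfur dioxide a barrier of 16.9 kcal/mol in the gas phase. Acetonitrile raises the barrier by 1.4 kcal/mol in the conductor-like model and raises it by 1.5 kcal/mol in SMD. The two oxygens on S6 stay on sulfur in the sulfur dioxide. Toluene raises the barrier by 0.9 kcal/mol in the conductor-like model and raises it by 0.7 kcal/mol in SMD. The cyclopropyl ring stays whole on C4 in the diene. Acetonitrile and toluene leave the barrier about where the other does, 0.5 kcal/mol apart, both in the conductor-like model. The charges are IAO charges. The labelled atoms are the sulfur S6 and the ring carbons C1, C3, C4 and C5 as drawn: C1-S6 and C5-S6 break, C1-C3 and C4-C5 rise to double bonds, and C3-C4 drops to a single bond. At the transition state the labelled atoms bear 0.60 e less charge, signs aside, than at the reactant end of the path. Take 100 steps computed alike whose labelled atoms bear over 0.10 e less charge, signs aside, at the transition state: acetonitrile in the conductor-like model lowers the barrier in 31 of them, leaves it about the same in 37 and raises it in 32; this step is among the 32 with the higher barrier; in SMD acetonitrile raises this step's barrier. On the same geometries the more reliable ωB97M-V/def2-TZVP gives this step a gas-phase barrier of 30.6 kcal/mol.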